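`N/[CH:1]=[C:4](\N)C[O:3][CH:8]=O`

Student: How much does the barrier of this rearrangement move when the level of theory changes?

Tutor: Begin with the bonds. Two bonds form, C8-C1 and C4-O3, and one bond breaks, C8-O3. Look at the reactant, `N/[CH:1]=[C:4](\N)C[O:3][CH:8]=O`. The formyl carbon C8 hangs on the oxygen O3, and O3 is joined through a methylene group to C4, the alkene carbon that carries an amino group. C4 is double-bonded to C1, which carries the other amino group. In the product, `N[C@@H:1]([CH:8]=O)[C@@:4]1(N)C[O:3]1`, C8 has left O3 and now sits on C1 as an aldehyde group. O3 has bonded to C4, so a three-membered ring of C4, the methylene carbon and O3 has closed. C4-C1 drops to a single bond. At the saddle point the reacting atoms C1, C4, O3 and C8 form a ring of four atoms.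

The whole step reads `N/[CH:1]=[C:4](\N)C[O:3][CH:8]=O>>N[C@@H:1]([CH:8]=O)[C@@:4]1(N)C[O:3]1`. The saddle point and the minima on both sides were optimised at B3LYP-D3(BJ)/def2-SVP, and every other level enters as a single point on those geometries. How high is the climb, and what does each of the other levels make of it? A convention comes ahead of any energy: energies are given in electronic energy at B3LYP-D3(BJ)/def2-SVP in the gas phase, unless something else is named, and a barrier is counted from the minimum at the reactant end of the path.

For the climb the calculation finds a barrier of 48.5 kcal/mol in electronic energy above the minimum at the reactant end of the path at B3LYP-D3(BJ)/def2-SVP in the gas phase. Next in line is the same functional with its dispersion term taken away, which yields a barrier of 49.6 kcal/mol in electronic energy above the minimum at the reactant end of the path at B3LYP/def2-SVP//B3LYP-D3(BJ)/def2-SVP in the gas phase. Then come the two levels with the other basis set. One of them returns a barrier of 52.6 kcal/mol in electronic energy above the minimum at the reactant end of the path at M06-2X/def2-TZVP//B3LYP-D3(BJ)/def2-SVP in the gas phase. The remaining one returns a barrier of 49.3 kcal/mol in electronic energy above the minimum at the reactant end of the path at ωB97M-V/def2-TZVP//B3LYP-D3(BJ)/def2-SVP in the gas phase.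

Where does the product end lie? At the geometry's own level the step has a 29.0 kcal/mol reaction energy in electronic energy between the minima at the two ends of the path at B3LYP-D3(BJ)/def2-SVP in the gas phase. The computed values elsewhere are a 29.9 kcal/mol reaction energy in electronic energy between the minima at the two ends of the path at B3LYP/def2-SVP//B3LYP-D3(BJ)/def2-SVP in the gas phase, a 25.4 kcal/mol reaction energy in electronic energy between the minima at the two ends of the path at M06-2X/def2-TZVP//B3LYP-D3(BJ)/def2-SVP in the gas phase and a 24.8 kcal/mol reaction energy in electronic energy between the minima at the two ends of the path at ωB97M-V/def2-TZVP//B3LYP-D3(BJ)/def2-SVP in the gas phase.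

Now your question proper, the shifts against the geometry's own level, in the same order of levels. In electronic energy in the gas phase, the change from B3LYP-D3(BJ)/def2-SVP to B3LYP/def2-SVP//B3LYP-D3(BJ)/def2-SVP raises the barrier, counted from the minimum at the reactant end of the path, by 1.2 kcal/mol. In electronic energy in the gas phase, the change from B3LYP-D3(BJ)/def2-SVP to M06-2X/def2-TZVP//B3LYP-D3(BJ)/def2-SVP raises the barrier, counted from the minimum at the reactant end of the path, by 4.1 kcal/mol. In electronic energy in the gas phase, the change from B3LYP-D3(BJ)/def2-SVP to ωB97M-V/def2-TZVP//B3LYP-D3(BJ)/def2-SVP moves the barrier, counted from the minimum at the reactant end of the path, by 0.9 kcal/mol, which counts as about the same.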